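The bonds to make and break are read from `CC(C)(C)[N:6]=[N+:8]=[N-:1].C[C:4]#[C:2]Br>>CC(C)(C)[n:6]1[n:8][n:1][c:4](C)[c:2]1Br`. As drawn, from left to right, this step is a 1,3-dipolar cycloaddition of an azide to an alkyne. Two bonds form: N6-C2 and N1-C4. No atom leaves its partner in this step, and no link between two atoms is cut outright. The triple bond C2-C4 of the alkyne is no longer drawn as triple: on the product side, C2 and C4 stay joined as a ring bond. The azide, `CC(C)(C)[N:6]=[N+:8]=[N-:1]`, is a chain of three nitrogens, N6, N8 and N1, with a formal positive charge on the middle atom N8 and a formal negative charge on the end atom N1. N6, the other end of the chain, carries a carbon that bears three methyl groups. The alkyne, `C[C:4]#[C:2]Br`, has two reacting carbons: C2 carries a bromine and C4 carries a methyl group. The product, `C[c:4]1[n:1][n:8][n:6](C(C)(C)C)[c:2]1Br`, is a triazole, a five-membered ring made of N6, N8, N1, C4 and C2, and no formal charge remains in it. The bromine ends up on the ring carbon beside the substituted nitrogen N6. Reaction energies are differences between the separate, relaxed molecules of the two sides; all energies are electronic energies in the gas phase; one set of geometries, optimised at B3LYP-D3(BJ)/def2-SVP, serves both levels. At M06-2X/def2-TZVP this step's reaction energy is -69.3 kcal/mol; at ωB97M-V/def2-TZVP it is -73.9 kcal/mol: a shift of -4.6 kcal/mol. For this class (427 counted steps), shifts run from -4.5 kcal/mol to -3.1 kcal/mol in eight cases of ten, with a median of -3.5 kcal/mol; among those counted, this step lies under that span. As to a further step of the class, the estimate of the reaction energy at ωB97M-V/def2-TZVP is the value at M06-2X/def2-TZVP less 3.5 kcal/mol; 1.0 kcal/mol is the margin, that span's farthest reach from its median; the margin tells how well the one level can stand in for the other in this class, not how accurate either is. Applied to this step, the rule turns -69.3 kcal/mol into -72.8 kcal/mol (less 3.5 kcal/mol); the value computed at ωB97M-V/def2-TZVP is -73.9 kcal/mol; the two values lie 1.1 kcal/mol apart, outside the margin.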